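A: In `N[S@@+]([O-])c1ccc(/N=N/c2cc[c:7]([O-:8])[nH]c2=O)cc1.C[CH2:5][Br:2]>>C[CH2:5][O:8][c:7]1ccc(/N=N/c2ccc([S@@+](N)[O-])cc2)c(=O)[nH]1.[Br-:2]` the bonds to name are O8-C5, which forms, and C5-Br2, which breaks. The change drawn is a substitution of halide by an aryloxide.

B: Read the structures for me.

A: In the substrate O8 is bonded to C7 and carries a formal negative charge, and in the bromoethane C5 bears Br2. In the product O8 is bonded to both C7 and C5, and Br2 stands alone as bromide.

B: One saddle point lies between those two sides. How high is it, in which kind of energy, and from which zero?

A: For the energies, barriers count from the separate molecules, as gas-phase electronic energy, unless said otherwise. Behind both energies and geometries stands a neural network potential, OrbMol v2.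

B: What is the height, then?

A: The calculation places the saddle point at a barrier of 16.0 kcal/mol, in electronic energy, above the isolated molecules. The path was followed from a single initial conformer.

B: Beyond bare electronic energy, which kind comes next?

A: Free energy, with low modes treated after Grimme.

B: What does that treatment do?

A: Each vibration's entropy lies between that of a harmonic oscillator and that of a free rotor, the softer the vibration the closer to the rotor, while zero-point energy and enthalpy stay harmonic.

B: And for this saddle point?

A: The barrier counted from the separated molecules rises by 13.2 kcal/mol as free energy (low modes treated after Grimme, 298 K, 1 atm) replaces electronic energy. The saddle point then carries a barrier of 29.2 kcal/mol, in free energy, above the isolated molecules.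

B: Those two figures share one zero. Which other zero is there?

A: The two partners held together as one unit give the second. On that zero the saddle point carries a barrier of 23.0 kcal/mol, in electronic energy, above the complex of the two partners. Counting from the two partners' complex instead of the separate molecules puts 7.0 kcal/mol on the electronic barrier.

B: And the other kind of energy on that zero?

A: There the saddle point carries a barrier of 24.9 kcal/mol, in free energy, above the complex of the two partners. The potential aims to copy ωB97M-V with def2-TZVPD.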